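The forecaster's first thought on seeing the structures was of a methyl group in transit. The forecaster pictured the methyl carbon leaving one carbon and arriving at another while an oxygen takes the place it vacates. Let us put the drawing on the board before we go on with that reasoning. The reaction is `N[C:8](=O)[CH3:1].C=[C:2]=[NH+:6][O-:3]>>C=[C:2]([NH:6][O:3][C:8](N)=O)[CH3:1]`, and partner A is `C=[C:2]=[NH+:6][O-:3]`, which bears C2, O3 and N6, and partner B is `[CH3:1][C:8](N)=O`, which bears C1 and C8. Reading the drawn structures, C1-C2 forms, C8-O3 forms and C1-C8 breaks. The methyl carbon C1 ends up on C2, and the oxygen O3 ends up on the carbonyl carbon C8.

Now back to the argument. The forecaster reasoned that the oxide oxygen could attack the carbonyl carbon and that this attack should push the methyl group out. It thought that the amino group on the carbonyl carbon would make that attack costlier. The forecaster judged the migrating saturated carbon to be the real difficulty, since a methyl group with partial bonds to two carbons should be poorly stabilised. It reasoned that cutting a carbon-carbon bond next to a carbonyl without a good leaving group would be intrinsically costly. The forecaster thought that the gain from the product would arrive only once the methyl has gone across, so a high barrier was expected. For the geometry, the forecaster pictured the methyl carbon roughly midway between its two carbon neighbours. It expected both partial carbon-carbon bonds to be stretched, and it expected the breaking one to be the shorter of the two. Overall the saddle point should be central.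

We turn to what the calculation delivers, and we start with geometry, at the bond that carries the methyl group to its new home. The optimised saddle point has a C1-C2 distance of 2.15 Å at the transition state, on the way to a C1-C2 distance of 1.50 Å at the product end of the path. On that length, the blind forecast of 2.15 Å for C1-C2 at the transition state is exactly the calculated value and counts as a hit. Next we look at the bond that the methyl group gives up. It starts from a C1-C8 distance of 1.51 Å at the reactant end of the path, and at the saddle point we find a C1-C8 distance of 1.92 Å at the transition state. The forecast of 2.05 Å for C1-C8 is 0.13 Å longer than the calculated value and counts as a hit. The third changing bond, from oxygen to the carbonyl carbon, shows a C8-O3 distance of 1.77 Å. The vibration that carries the system over the top is a single imaginary frequency of 747i cm-1, and within it C1-C8 makes up 48% of the stretching of the three forming and breaking bonds in the imaginary mode.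

How far has each bond come? One convention before we answer: by bond order is meant the Wiberg bond order in the IAO basis, by charge the IAO charge, at B3LYP-D3(BJ)/def2-SVP. With that settled, C1-C2 has covered 35% of the way to its product bond order at the transition state, and C8-O3 has covered 45% of the way to its product bond order. C1-C8 has covered 44% of the way to its product bond order. We also note that on average the three forming and breaking bonds stand at 42% of their change in bond order. As to where on the path the saddle point lies, the blind forecast that the transition state would be central holds: the saddle point is central.

That leaves the height of the climb. Let us fix our terms: the level is M06-2X/def2-TZVP//B3LYP-D3(BJ)/def2-SVP in the gas phase and the energies are given in electronic energy, unless something else is named; a barrier is counted from the separated molecules. It helps to split the cost between the two molecules, and here the 18.2 kcal/mol of electronic energy to distort partner A, the 53.0 kcal/mol of electronic energy to distort partner B and the electronic interaction energy of -23.1 kcal/mol between them add up to the barrier of 48.1 kcal/mol in electronic energy above the separated molecules at B3LYP-D3(BJ)/def2-SVP in the gas phase. Set side by side, the electronic distortion energy of partner B at B3LYP-D3(BJ)/def2-SVP in the gas phase, 53.0 kcal/mol, is larger than that of partner A, 18.2 kcal/mol. With the single point on that same geometry, we arrive at a barrier of 51.1 kcal/mol in electronic energy above the separated molecules at M06-2X/def2-TZVP//B3LYP-D3(BJ)/def2-SVP in the gas phase. For the climb itself, the blind forecast of 42.0 kcal/mol for the barrier in electronic energy above the separated molecules at M06-2X/def2-TZVP//B3LYP-D3(BJ)/def2-SVP in the gas phase lies 9.1 kcal/mol under the calculated value.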